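In `C=C[N:8]=[N+:4]=[N-:1].c1cncc(C[C:5]#[CH:6])c1>>C=C[n:8]1[n:4][n:1][cH:6][c:5]1Cc1cccnc1`, two bonds have to be made and none is drawn as broken: N8-C5 forms between the substituted nitrogen of the azide and the internal carbon of the alkyne, and N1-C6 forms between the terminal nitrogen of the azide and the end carbon of the alkyne. The azide is a chain of three nitrogens, N8, N4 and N1, with a formal positive charge on the central N4 and a formal negative charge on the terminal N1. An ethenyl group sits on N8, which joins its carbon-carbon double bond directly to the azide chain. The other molecule is a terminal alkyne: C6 carries a hydrogen, and its triple-bonded neighbour C5 carries a methylene group. That methylene group links C5 to a pyridine ring, at the ring carbon meta to the ring nitrogen. The product holds a new five-membered ring. Its atoms are N8, N4, N1, C6 and C5, and N4 and N1 carry no formal charge in it; N8 bears the ethenyl group, C5 the methylene group and C6 its hydrogen. 52 reactions that we have computed ourselves make up a card (a summary in numbers, counted over reactions of one class) of this reaction's class: each is, as drawn, a 1,3-dipolar cycloaddition of an azide to an alkyne; all of them pair an azide with a terminal alkyne; where a reaction has more than one path, the card counts the one that bonds the substituted carbon of the alkyne to the substituted nitrogen of the azide. The card's reactions differ from one another in the group on the azide's nitrogen and the group on the methylene carbon beside a terminal triple bond; in all else that is drawn they are alike. The level is ωB97M-V/def2-TZVP//B3LYP-D3(BJ)/def2-SVP in the gas phase, the energies are electronic, and a barrier counts from the separated molecules. From 16.4 kcal/mol to 19.3 kcal/mol run the middle eight tenths of the card's barriers; the median of all is 18.0 kcal/mol. The card's test on itself: each member is left out in turn and given the median of the others; the mean absolute error is 1.1 kcal/mol, and 88% of the estimates lie within two kcal/mol. Estimated from the other members alone, this reaction's barrier is 18.0 kcal/mol. For this reaction the calculation gives a barrier of 18.7 kcal/mol. Among the card's barriers this one lies inside the span that holds eight of ten. At 0.7 kcal/mol too low, the estimate's miss is smaller than the card's mean error of 1.1 kcal/mol. At the saddle point, N8-C5 measures 2.20 Å to 2.25 Å in eight of ten of the card's reactions, 2.23 Å by the card's estimate and 2.25 Å in the calculation; N1-C6 measures 2.10 Å to 2.16 Å in eight of ten of the card's reactions, 2.12 Å by the card's estimate and 2.10 Å in the calculation. Of the two forming bonds, estimate and calculation have the same one as the longer: N8-C5.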